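`COC[C:7](=[O:8])[CH:1]=[C:4]=[O:9].C[C:6]#[CH:3]`

A methoxymethyl group sits on the ketone carbon C7 and a methyl group on the alkyne carbon C6 in `COC[C:7](=[O:8])[CH:1]=[C:4]=[O:9].C[C:6]#[CH:3]>>COC[c:7]1[o:8][cH:3][c:6](C)[c:4](=[O:9])[cH:1]1`. The step drawn here, read from left to right, is a [4+2] cycloaddition of an alpha-oxoketene with an alkyne to a 4H-pyran-4-one. In the oxoketene `COC[C:7](=[O:8])[CH:1]=[C:4]=[O:9]`, C7 carries the ketone oxygen O8 and is joined through C1, a carbon bearing one hydrogen, to the ketene carbon C4, which is double-bonded to O9. The partner is propyne, `[CH:3]#[C:6]C`, whose terminal carbon C3 bears a hydrogen. Two bonds form: O8-C3, between the ketone oxygen and the terminal alkyne carbon, and C4-C6, between the ketene carbon and the methyl-bearing alkyne carbon. C7-C1 rises to a double bond. O8-C7 drops to a single bond, and C1-C4 drops to a single bond. C3-C6 is triple in propyne and double in the product. The product `COC[c:7]1[cH:1][c:4](=[O:9])[c:6](C)[cH:3][o:8]1` has a six-membered ring of C7, O8, C3, C6, C4 and C1. Every barrier here is an electronic energy at B3LYP-D3(BJ)/def2-SVP; nothing was optimised in a solvent model: the gas-phase geometries are kept, and the energy in such a model is computed on them as they are; barriers are heights above the separated molecules. For this step the calculation gives a barrier of 18.9 kcal/mol in the gas phase and of 22.7 kcal/mol in a conductor-like polarizable continuum model of acetonitrile; that makes a shift of +3.8 kcal/mol. Across the 277 steps counted in this class, the shifts centre on a median of +2.6 kcal/mol, with eight of ten inside +1.4 kcal/mol to +3.3 kcal/mol; this step belongs to those counted and lies above that span. With a further step of the class in view, to get the barrier in the conductor-like model of acetonitrile, add 2.6 kcal/mol to the one in the gas phase; the margin that goes with the estimate is 1.2 kcal/mol, the farthest that the span runs from its median; the margin is on the shift alone, not on how true the continuum model is. Taking this step as the case, 18.9 kcal/mol plus 2.6 kcal/mol is 21.5 kcal/mol; in the conductor-like model of acetonitrile the calculation finds 22.7 kcal/mol; the two lie 1.2 kcal/mol apart, inside the margin; the barrier in the gas phase, left as it is, lies 3.8 kcal/mol from the value computed in the conductor-like model of acetonitrile; a step past the span's end nearer the median may still be inside the margin, which goes by the longer side. On the same geometries the more reliable ωB97M-V/def2-TZVP gives this step a gas-phase barrier of 26.5 kcal/mol.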